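`Clc1cccc(/[CH:8]=[S+:2]/[O-:1])c1.CS[CH:7]=[CH2:9]>>CS[C@H:7]1[C@@H:8](c2cccc(Cl)c2)[S:2][O:1][CH2:9]1`

`Fc1c(F)c(F)c(/[CH:8]=[S+:2]/[O-:1])c(F)c1F.CS[CH:7]=[CH2:9]>>CS[C@H:7]1[C@@H:8](c2c(F)c(F)c(F)c(F)c2F)[S:2][O:1][CH2:9]1`

One class holds both reactions shown: taken from left to right as drawn, either one is a 1,3-dipolar cycloaddition of a sulfine (a thiocarbonyl oxide) to an alkene.

The single change between the two reactions is the aryl group on C8: the 3-chlorophenyl member carries a 3-chlorophenyl group there, the pentafluorophenyl member a pentafluorophenyl group. On the left-hand side of each reaction stand two molecules. One is the sulfine, in which C8 is joined by a double bond to S2 and S2 carries O1, with a formal positive charge on S2 and a formal negative charge on O1. The other is the alkene, the same molecule in both members, with a double bond between C7 and C9, a methylthio group on C7 and a methylene end at C9. The right-hand side of each reaction is a single molecule, a five-membered ring running through C7, C8, S2, O1 and C9, with no formal charges. Two bonds are new there: C8-C7 forms, and O1-C9 forms. C8-S2 drops to a single bond, and C7-C9 drops to a single bond. The changed group stands directly on C8, an atom whose bonds change: on the left-hand side it is attached to the carbon end of the sulfine, on the right-hand side to the ring carbon between S2 and C7. Within the group, the chlorine of the 3-chlorophenyl member lies two ring positions away from the carbon joined to C8, whereas in the pentafluorophenyl member fluorine occupies all five positions other than that carbon.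

The reaction energies compared are electronic ones, for the gas phase; two reaction energies within 1.0 kcal/mol of each other are too close to call; otherwise the more negative one is named as the lower; the structures of reactants and products were optimised once, at B3LYP-D3(BJ)/def2-SVP, and both levels use them; a reaction energy is, for both members, the difference between the separate, relaxed molecules of the two sides, left-hand side subtracted from right-hand side.

The 3-chlorophenyl member has a reaction energy of -40.1 kcal/mol at B3LYP-D3(BJ)/def2-SVP, the pentafluorophenyl member one of -37.6 kcal/mol: a difference of 2.5 kcal/mol, and the 3-chlorophenyl member lies lower.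

At B3LYP-D3(BJ)/def2-TZVP the 3-chlorophenyl member shows a reaction energy of -23.3 kcal/mol, the pentafluorophenyl member one of -20.1 kcal/mol, so that the 3-chlorophenyl member lies 3.2 kcal/mol lower.

On paper, the pentafluorophenyl member's reaction forwards and the 3-chlorophenyl member's backwards add up to an exchange, whose energy is the pentafluorophenyl member's reaction energy less the 3-chlorophenyl member's.

The shifts from B3LYP-D3(BJ)/def2-SVP to B3LYP-D3(BJ)/def2-TZVP are +16.8 kcal/mol (the 3-chlorophenyl member) and +17.5 kcal/mol (the pentafluorophenyl member); the difference was +2.5 kcal/mol and becomes +3.2 kcal/mol: a change of 0.7 kcal/mol.

The count for this class covers 480 pairs built from 376 reactions: a pair's difference changes by a median of 0.6 kcal/mol, against 18.3 kcal/mol for a reaction energy alone, both as sizes; in eight pairs out of ten the change is 1.5 kcal/mol or less; 374 pairs can be ranked at B3LYP-D3(BJ)/def2-SVP, and at B3LYP-D3(BJ)/def2-TZVP the ranking is unchanged in 329, reversed in 2 and lost, as too close, in 43; that count includes this pair.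

If the pair is a new one of this class, take the difference at B3LYP-D3(BJ)/def2-TZVP to be its value at B3LYP-D3(BJ)/def2-SVP: within 1.5 kcal/mol of that value eight times out of ten; in 329 of the 374 ranked pairs the lower member stays the same; for a single reaction energy the median shift is 18.3 kcal/mol, two times the difference's 0.6 kcal/mol or more; what is measured is the change of level, not the error of either level.

This pair's own difference changes by 0.7 kcal/mol between the two settings, within the rule's 1.5 kcal/mol; the ranking is the same both times: the 3-chlorophenyl member lies lower at B3LYP-D3(BJ)/def2-SVP and at B3LYP-D3(BJ)/def2-TZVP.

How often such an estimate holds was counted on some computed cases of the class; for further cases it may hold less often.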